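Which bonds have to be made and broken, label by label, in `C[C@@]1(C=O)C[C@H:9]2[CH:7]=[N:1][C@@H:3]1[N:8]=[N:6]2>>C[C@@]1(C=O)C[CH:9]=[CH:7][N:1]=[CH:3]1.[N:6]#[N:8]`? As drawn, from left to right, this step is a retro-Diels-Alder loss of dinitrogen from the bicyclic adduct of an azine and an alkene.

C9-N6 and N8-C3 break, and these two bonds are gone on the product side. No pair of atoms that stood apart in the reactant is joined in the products. C9-C7 rises to a double bond. C3-N1 rises to a double bond. N1-C7 drops to a single bond. N6-N8 rises to a triple bond.

What is the molecule on the left? It is a bicycle with C3 and C9 as its bridgeheads. Three bridges of two atoms each join them: C7 and N1, then N8 and N6, then a pair of carbons.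

What sits at the reacting atoms? C3 bears one hydrogen and a neighbouring carbon that carries a methyl group and a formyl group. C9 bears one hydrogen and a neighbouring methylene group, the other carbon of that third bridge. C7 bears one hydrogen, and N1 bears none.

What stands on the right? One molecule is dinitrogen, built from N6 and N8. The other is a six-membered ring of five carbons and N1.

All energies are electronic energies in the gas phase; each reaction energy is taken between the separate, relaxed molecules of the two sides; the two levels differ in how the energy is computed, not in the structures: the geometries are those of B3LYP-D3(BJ)/def2-SVP. This step's reaction energy reads -30.1 kcal/mol at B3LYP-D3(BJ)/def2-SVP and -33.3 kcal/mol at ωB97M-V/def2-TZVP; that is a shift of -3.2 kcal/mol. For this class (538 counted steps), the same change of level shifts the reaction energy by -3.1 kcal/mol in the median, by -3.6 kcal/mol to -2.4 kcal/mol in eight of ten; this step, one of those counted, lies inside that span. On a further step of the class, take 3.1 kcal/mol off its reaction energy at B3LYP-D3(BJ)/def2-SVP to estimate the one at ωB97M-V/def2-TZVP, allowing 0.7 kcal/mol (how far that span reaches from its median); the margin is on the shift between the two levels alone, not on how accurate either level is. For this step the rule yields -30.1 kcal/mol less 3.1 kcal/mol, that is -33.2 kcal/mol; the calculation at ωB97M-V/def2-TZVP has -33.3 kcal/mol, 0.1 kcal/mol away, inside the margin.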